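A: The forecaster thought at once of a closed cycle of six atoms when it saw `O=[C:6]1[NH:1]C[CH2:8][NH:5]1` and the products `[H][H]` and `[H]/[N:5]=[CH:8]/C[N:1]=[C:6]=O`. In the forecaster's view the hydrogen molecule would leave as the departing fragment in a group transfer, and the ring would open in the same event.

B: Let me read the drawing myself. N1-H1 breaks, C8-H8 breaks, and H1-H8 forms. The ring bond C6-N5 breaks, so the five-membered ring is open in the product. What did the forecaster make of the groups around those atoms?

A: The forecaster reasoned that the carbonyl oxygen pulls electron density from N1, so that H1 should be fairly acidic. It reasoned that the developing double bond between N1 and C6 would ease the loss of the ring bond. It thought the lone pair on N5 could support the imine as C8-H8 stretches.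

B: Those are helps. What did it count as costs?

A: The forecaster judged that giving up two bonds to hydrogen at once would be costly, with only a nonpolar bond between the two hydrogens and two pi bonds expected in return. It thought the ring would have next to nothing to release on opening, and it expected the products to be poorer in stability than the cyclic urea. The forecaster concluded that the barrier should be high.

B: And the look of the transition state?

A: The forecaster argued that an uphill step should have a transition state that looks like the product. It expected the bond between H1 and H8 to be largely made there, and it expected N1-H1 to be stretched well beyond its normal length.

B: Good. Before any number, whose calculation is this?

A: That comes next, in full.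

The energies at B97-D3/def2-mSVP are enthalpies in the gas phase, each side as the set optimised it, the molecules of a side together as one complex: the energies and the saddle point come from the data set of Grambow, Pattanaik and Green, which checked that the motion of the imaginary mode fits the bonds that change and reports no path followed down from the saddle point. Ours, at B3LYP-D3(BJ)/def2-SVP on the set's geometries, are the bond orders (Wiberg, IAO basis), the IAO charges and any energy named at that level.

B: Geometry next. How long are the four bonds at the saddle point?

A: In the reactant the calculation gives N1-H1 at 1.02 Å in the reactant and C8-H8 at 1.10 Å. At the saddle point it gives lengths of 0.94 Å for H1-H8 and 1.65 Å for C8-H8 and 1.48 Å for C6-N5 and 1.55 Å for N1-H1 at the transition state. For the hydrogen molecule it gives H1-H8 at 0.75 Å in the products' complex.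

B: The ring bond is the one I want to ask about. What was it in the reactant?

A: The calculation gives C6-N5 at 1.40 Å in the reactant. On the bond orders: the bond order of N1-H1 at the transition state, 0.34, is smaller than that of C6-N5, 0.94.

B: How far has each bond come, in shares of its change?

A: For the two bonds to hydrogen: N1-H1 stands at 62% of its change in bond order at the transition state, and C8-H8 stands at 63% of its change in bond order. For the other two: H1-H8 stands at 53% of its change in bond order, and C6-N5 stands at 16% of its change in bond order.

B: And the comparison of the ring bond with the rest?

A: At the transition state, C6-N5 is less advanced than N1-H1, and C8-H8 is further along than C6-N5 at the transition state. Over the whole set: on average the four forming and breaking bonds stand at 48% of their change in bond order at the transition state. The calculation also gives a synchronicity of 0.78 at the transition state.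

B: Do the charges on the two hydrogens say anything?

A: For H1 the calculation gives a charge of 0.27 e on H1 in the reactant and a charge of 0.11 e on H1 at the transition state. For H8 it gives a charge of 0.14 e on H8 in the reactant and a charge of -0.06 e on H8 at the transition state.

B: Is the saddle point a proper one?

A: The calculation gives a single imaginary frequency of 1236i cm-1.

B: Now the energies. How high is the climb?

A: The calculation gives a 70.6 kcal/mol barrier above the reactant. For the step as a whole it gives a reaction energy of 31.0 kcal/mol. The way back has a 39.6 kcal/mol reverse barrier above the products' complex.

B: Then the verdicts, item by item. The barrier?

A: On the barrier: the blind forecast of 78.0 kcal/mol for the barrier lies 7.4 kcal/mol over the calculated value.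

B: The place of the saddle point?

A: On that: the blind forecast that the transition state would be late does not hold: the saddle point is central.

B: The two lengths?

A: On H1-H8: the blind forecast of 1.00 Å for H1-H8 at the transition state is 0.06 Å longer than the calculated value and counts as a hit. On N1-H1: the forecast of 1.40 Å for N1-H1 is 0.15 Å shorter than the calculated value and counts as a hit.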